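Take the reaction as drawn: `C/[C:2](C1OCCO1)=[S+:8]\[O-:5].N#CC[C:4]#[CH:7]>>C[C@:2]1(C2OCCO2)[S:8][O:5][C:4](CC#N)=[CH:7]1`. What sits on the reacting atoms? C2 carries a methyl group and a five-membered ring with two oxygens in it, and it is double-bonded to S8. That sulfur bears a formal positive charge, and O5 on it bears a formal negative charge. Now look at the other partner. C4 carries a methylene group with the cyano group on it, while C7, the far end of the triple bond, carries a hydrogen.

Which bonds must change? Compare the two sides and you find that C2-C7 forms and O5-C4 forms. C2-S8 drops to a single bond, and the triple bond between C7 and C4 is drawn as a double bond in the product. The product holds a ring of five atoms: C2, S8, O5, C4 and C7. As drawn, from left to right, this step is a 1,3-dipolar cycloaddition of a sulfine (a thiocarbonyl oxide) to an alkyne. This sulfine has two forms, and this step starts from the one with the larger group on carbon across from the oxygen; its barrier and reaction energy count from that form alone.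

At the saddle point the reacting atoms form a ring of five atoms. That saddle point and the minima on both sides were optimised at B3LYP-D3(BJ)/def2-SVP, and every other level you will meet here is a single point on those geometries. Keep in mind that a barrier is always a barrier at some level. So what are the open questions? How high is this barrier at the level of the geometry? What does each of the other levels give? How far apart do the numbers lie?

The level is B3LYP-D3(BJ)/def2-SVP in the gas phase, the energies are given in electronic energy and a barrier is counted from the separated molecules, unless something else is named. The starting number is a barrier of 11.3 kcal/mol in electronic energy above the separated molecules at B3LYP-D3(BJ)/def2-SVP in the gas phase. What comes with a larger basis set name beside it? You get a barrier of 19.5 kcal/mol in electronic energy above the separated molecules at B3LYP-D3(BJ)/def2-TZVP//B3LYP-D3(BJ)/def2-SVP in the gas phase. Now take the three remaining levels in turn. The first brings a barrier of 14.3 kcal/mol in electronic energy above the separated molecules at M06-2X/6-31G(d)//B3LYP-D3(BJ)/def2-SVP in the gas phase. The second brings a barrier of 17.0 kcal/mol in electronic energy above the separated molecules at M06-2X/6-311+G(d,p)//B3LYP-D3(BJ)/def2-SVP in the gas phase. The third brings a barrier of 22.3 kcal/mol in electronic energy above the separated molecules at M06-2X/def2-TZVP//B3LYP-D3(BJ)/def2-SVP in the gas phase.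

And the reaction energies? Take the levels in the same order. You begin with a -68.1 kcal/mol reaction energy in electronic energy between the separate, relaxed molecules of the two sides at B3LYP-D3(BJ)/def2-SVP in the gas phase. Beside it stands a -49.6 kcal/mol reaction energy in electronic energy between the separate, relaxed molecules of the two sides at B3LYP-D3(BJ)/def2-TZVP//B3LYP-D3(BJ)/def2-SVP in the gas phase. The next entry is a -71.9 kcal/mol reaction energy in electronic energy between the separate, relaxed molecules of the two sides at M06-2X/6-31G(d)//B3LYP-D3(BJ)/def2-SVP in the gas phase. Then you have a -65.9 kcal/mol reaction energy in electronic energy between the separate, relaxed molecules of the two sides at M06-2X/6-311+G(d,p)//B3LYP-D3(BJ)/def2-SVP in the gas phase. The calculation closes the series with a -56.0 kcal/mol reaction energy in electronic energy between the separate, relaxed molecules of the two sides at M06-2X/def2-TZVP//B3LYP-D3(BJ)/def2-SVP in the gas phase.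

Back to the barrier: how far does each level stand from the geometry's own? With B3LYP-D3(BJ)/def2-SVP as the reference, B3LYP-D3(BJ)/def2-TZVP//B3LYP-D3(BJ)/def2-SVP gives a barrier, counted from the separated molecules, that is 8.2 kcal/mol higher, in electronic energy in the gas phase. Moving on, with B3LYP-D3(BJ)/def2-SVP as the reference, M06-2X/6-31G(d)//B3LYP-D3(BJ)/def2-SVP gives a barrier, counted from the separated molecules, that is 3.0 kcal/mol higher, in electronic energy in the gas phase. Next, with B3LYP-D3(BJ)/def2-SVP as the reference, M06-2X/6-311+G(d,p)//B3LYP-D3(BJ)/def2-SVP gives a barrier, counted from the separated molecules, that is 5.7 kcal/mol higher, in electronic energy in the gas phase. And for the final level, with B3LYP-D3(BJ)/def2-SVP as the reference, M06-2X/def2-TZVP//B3LYP-D3(BJ)/def2-SVP gives a barrier, counted from the separated molecules, that is 11.0 kcal/mol higher, in electronic energy in the gas phase.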